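As a bench chemist I start with the drawing: `CC(=O)[C:9]#[N+:4][O-:7].C/[CH:2]=[N:5]/c1ccc(Cl)cc1>>CC(=O)[C:9]1=[N:4][O:7][C@@H:2](C)[N:5]1c1ccc(Cl)cc1`. In the left partner, C9 carries an acetyl group and is triply bonded to N4. N4 holds a formal positive charge, and the O7 attached to it holds a formal negative charge. In the right partner, C2 carries a methyl group and a hydrogen, while N5 carries a chlorophenyl ring. As drawn, from left to right, this step is a 1,3-dipolar cycloaddition of a nitrile oxide to an imine. Two bonds form, C9-N5 and O7-C2, while C9-N4 drops to a double bond and N5-C2 drops to a single bond. The product contains a five-membered ring made up of C9, N4, O7, C2 and N5.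

How high is the pass between these two molecules and that ring? And when somebody quotes "the barrier", which number do they mean, given that one saddle point can carry several? The level is ωB97M-V/def2-TZVP//B3LYP-D3(BJ)/def2-SVP in the gas phase, the energies are given in electronic energy and a barrier is counted from the separated molecules, unless something else is named.

On that footing, the calculation finds a 7.8 kcal/mol barrier at ωB97M-V/def2-TZVP//B3LYP-D3(BJ)/def2-SVP in the gas phase, in electronic energy, above the separated molecules. Now I walk through the kinds of energy, one rung at a time. The zero-point rung has an 8.8 kcal/mol barrier at ωB97M-V/def2-TZVP//B3LYP-D3(BJ)/def2-SVP in the gas phase, in electronic energy with zero-point energy, above the separated molecules. As a shift, at B3LYP-D3(BJ)/def2-SVP in the gas phase, electronic energy with zero-point energy in place of electronic energy moves the barrier, counted from the separated molecules, by 1.0 kcal/mol: the two values count as about the same. The enthalpy rung has an 8.2 kcal/mol barrier at ωB97M-V/def2-TZVP//B3LYP-D3(BJ)/def2-SVP in the gas phase, in enthalpy, above the separated molecules. Its shift reads the same way: at B3LYP-D3(BJ)/def2-SVP in the gas phase, enthalpy in place of electronic energy moves the barrier, counted from the separated molecules, by 0.4 kcal/mol: the two values count as about the same.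

What happens on the free-energy rung? Here the computed value is a 22.4 kcal/mol barrier at ωB97M-V/def2-TZVP//B3LYP-D3(BJ)/def2-SVP in the gas phase, in free energy (harmonic, 1 atm), above the separated molecules. Seen as a shift, at B3LYP-D3(BJ)/def2-SVP in the gas phase, free energy (harmonic, 1 atm) in place of electronic energy raises the barrier, counted from the separated molecules, by 14.6 kcal/mol.

The soft vibrations get a separate treatment. In the method of Grimme, each vibration's entropy lies between that of a harmonic oscillator and that of a free rotor, nearer the rotor the softer the vibration, while zero-point energy and enthalpy stay harmonic. Handled that way, the saddle point stands at a 23.1 kcal/mol barrier at ωB97M-V/def2-TZVP//B3LYP-D3(BJ)/def2-SVP in the gas phase, in free energy (low modes after Grimme, 1 atm), above the separated molecules.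

The standard state is the remaining choice on my list. For the harmonic treatment, that choice gives a 20.5 kcal/mol barrier at ωB97M-V/def2-TZVP//B3LYP-D3(BJ)/def2-SVP in the gas phase, in free energy (harmonic, 1 M), above the separated molecules. For the Grimme treatment, it gives a 21.2 kcal/mol barrier at ωB97M-V/def2-TZVP//B3LYP-D3(BJ)/def2-SVP in the gas phase, in free energy (low modes after Grimme, 1 M), above the separated molecules.

Where does the step lead once the ring has closed? The step has a reaction energy of -25.7 kcal/mol at B3LYP-D3(BJ)/def2-SVP in the gas phase, in electronic energy, between the minima at the two ends of the path. The step has a reaction energy of -33.5 kcal/mol at ωB97M-V/def2-TZVP//B3LYP-D3(BJ)/def2-SVP in the gas phase, in electronic energy, between the minima at the two ends of the path.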